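The forecaster reasoned at first sight that a single chain should hold both partners of a ring closure. The step as drawn is `F/[C:7]([CH:1]=[CH2:6])=[CH:2]\CCC/[CH:4]=[CH:3]/F>>F[C:7]1=[CH:1][CH2:6][C@@H:3](F)[C@@H:4]2CCC[C@H:2]12`.

The step drawn here, read from left to right, is an intramolecular Diels-Alder reaction.

What do the structures show? The double bonds C6-C1 and C7-C2 are joined through C1-C7, and C7 carries a fluorine. A third double bond, C3-C4, stands at the far end of the chain, with a fluorine on C3. Three methylene groups link C2 to C4. Two bonds form, C6-C3 and C2-C4. C1-C7 rises to a double bond, while C6-C1, C7-C2 and C3-C4 each drop to a single bond. The product is a six-membered ring fused to a five-membered ring, and one double bond remains in the six-membered ring.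

How high should the barrier be? The forecaster reasoned that neither partner carried anything that would polarise the reaction strongly. It thought of the C3-C4 double bond as an unactivated alkene. The tether should bring the barrier down somewhat, and bringing the fluorinated end into place should push it back up. The forecaster concluded that the barrier should stay in the range usual for such a partner.

What should the two new bonds look like at the saddle point? The forecaster expected them to be unequal. It reasoned that the tether would hold C2 and C4 close, so C2-C4 should be the shorter of the two. The forecaster thought that fluorine would delay bonding at C3, so C6-C3 should be the longer one.

Where on the path should the saddle point lie? The forecaster pictured a concerted passage with unequal bonds, and it concluded that the transition state should be central.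

The calculation now takes up these questions in turn, beginning with the energy. The setting, unless another is named: electronic energy, ωB97M-V/def2-TZVP//B3LYP-D3(BJ)/def2-SVP, the gas phase, with a barrier measured from the minimum at the reactant end of the path.

The step has a 27.9 kcal/mol barrier in electronic energy above the minimum at the reactant end of the path at ωB97M-V/def2-TZVP//B3LYP-D3(BJ)/def2-SVP in the gas phase. The blind forecast of 27.0 kcal/mol for the barrier in electronic energy above the minimum at the reactant end of the path at ωB97M-V/def2-TZVP//B3LYP-D3(BJ)/def2-SVP in the gas phase came out 0.9 kcal/mol too low, which counts as a hit. The path ends with a reaction energy that comes to -44.6 kcal/mol in electronic energy between the minima at the two ends of the path at ωB97M-V/def2-TZVP//B3LYP-D3(BJ)/def2-SVP in the gas phase.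

Next comes the geometry of the saddle point, where the ring fusion is cis. The optimised structure has C6-C3 at 2.19 Å at the transition state, and that bond ends as C6-C3 at 1.52 Å at the product end of the path. The blind forecast of 2.42 Å for C6-C3 at the transition state came out 0.23 Å too long.

The tether side comes next, with C2-C4 at 2.28 Å and a final value of C2-C4 at 1.55 Å at the product end of the path. The blind forecast of 2.15 Å for C2-C4 at the transition state came out 0.13 Å too short, which counts as a hit. Side by side, C2-C4 at the transition state, 2.28 Å, is longer than C6-C3, 2.19 Å. The blind forecast that C2-C4 would be the shorter bond does not hold.

That leaves the bonds themselves, judged by their order. The bond orders are of Wiberg's kind, in the IAO basis and the charges are IAO charges, at B3LYP-D3(BJ)/def2-SVP. For the new pair, the bond order of C6-C3 at the transition state, 0.37, and that of C2-C4, 0.33, are about the same. The framework of the chain shows a C1-C7 bond order of 1.35 at the transition state, a C6-C1 bond order of 1.50 and a C7-C2 bond order of 1.44. The dienophile's bond stands at a C3-C4 bond order of 1.48.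

How far has the system come at this point? C6-C3 stands at 37% of its change in bond order, and C2-C4 stands at 34% of its change in bond order. On average the two forming bonds stand at 36% of their change in bond order. In the calculation, C6-C3 and C2-C4 are about equally far along at the transition state, with a synchronicity of 0.95 at the transition state. Along the path the bonds change in one stage. The blind forecast that the transition state would be central does not hold: the saddle point is early.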